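`[Cl:1][C:9][Cl:3].[CH:6]#[CH:5]`

A single group separates the two reactions: the substituent on C5 of the alkyne is hydrogen in one member, and in the other an ethyl group takes its place, giving `[CH:6]#[CH:5]` and `[CH:6]#[C:5]CC`. Everything else is common to both. The carbene `[Cl:1][C:9][Cl:3]` adds across the triple bond, and C6-C5 goes from the triple bond of the alkyne to the double bond of the ring. Two bonds form, C9-C5 and C9-C6. Both products, `[Cl:1][C:9]1([Cl:3])[CH:6]=[CH:5]1` and `CC[C:5]1=[CH:6][C:9]1([Cl:1])[Cl:3]`, hold a three-membered ring. The varied group stands directly on a reacting atom, one that gains a bond to C9, while C6 carries a hydrogen in both members.

Three questions are open. How far does the barrier move when ethyl replaces hydrogen? Does the group alter the progress of C9-C5, the bond on its own carbon, or that of C9-C6 at the neighbouring carbon? And what charge sits on each of the two alkyne carbons at the transition state?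

As for the energies, barriers are counted from the separated molecules; unless something else is named they are given in electronic energy, in the gas phase, at ωB97M-V/def2-TZVP//B3LYP-D3(BJ)/def2-SVP. In the calculation, from the hydrogen member to the ethyl member the barrier in electronic energy above the separated molecules at ωB97M-V/def2-TZVP//B3LYP-D3(BJ)/def2-SVP in the gas phase goes down by 3.6 kcal/mol, from 6.8 kcal/mol to 3.2 kcal/mol. Alongside this, the barrier in electronic energy above the separated molecules at B3LYP-D3(BJ)/def2-SVP in the gas phase for the ethyl member, -1.8 kcal/mol, is lower than that for the hydrogen member, 1.1 kcal/mol.

The bonds of the two transition states can now be taken one at a time, and by bond order is meant the Wiberg bond order in the IAO basis, by charge the IAO charge, at B3LYP-D3(BJ)/def2-SVP. The transition state is early in both members. The bond to examine now is C9-C5, on the carbon that carries the group. Here, the two members are about the same in the share of its change in bond order that C9-C5 has made and the charge on C9, all at the transition state. Then comes C9-C6, the bond to the carbon that keeps its hydrogen. C9-C6 has covered 30% of the way to its product bond order at the transition state of the hydrogen member, while C9-C6 has covered 25% of the way to its product bond order at the transition state of the ethyl member. The two new bonds can also be set beside each other within one structure: at the transition state of the ethyl member, C9-C5 and C9-C6 are about equally far along.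

The step ends in the ring, and the products can be compared as well: the reaction energy in electronic energy between the separate, relaxed molecules of the two sides at ωB97M-V/def2-TZVP//B3LYP-D3(BJ)/def2-SVP in the gas phase for the hydrogen member, -64.9 kcal/mol, is higher than that for the ethyl member, -67.1 kcal/mol. Back at the transition state, the charges on the two alkyne carbons remain to be read. On C5, which bears the group, the charge on C5 at the transition state of the ethyl member, 0.05 e, is more positive than that at the transition state of the hydrogen member, -0.16 e. On the neighbouring atom, the charge on C6 at the transition state of the ethyl member, -0.19 e, is more negative than that at the transition state of the hydrogen member, -0.13 e. Does the charge on C6 at the transition state go along with the barrier in this pair? In this pair the lower barrier in electronic energy above the separated molecules at ωB97M-V/def2-TZVP//B3LYP-D3(BJ)/def2-SVP in the gas phase goes with the more negative charge on C6 at the transition state.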